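On the board we have `C[C@@]1(C(F)(F)F)C[C@@H:6]2[CH:5]=[CH:3][C@H:1]1[C:4](=O)[O:9]2>>O=[C:4]=[O:9].C[C@@]1(C(F)(F)F)C[CH:6]=[CH:5][CH:3]=[CH:1]1`, and we begin with what sits on the reacting atoms. C1 carries the carbonyl carbon C4 and stands next to the quaternary carbon that bears the methyl and trifluoromethyl groups. C6 carries the ring oxygen O9 and stands next to a methylene group. Between C1 and C6 runs the double bond C3-C5.

As drawn, from left to right, this step is a retro-Diels-Alder loss of carbon dioxide from the bicyclic adduct of a 2-pyrone and an alkene.

Reading the two sides of the drawing, we see two bonds break, C1-C4 and C6-O9. C3-C5 drops to a single bond. C1-C3 rises to a double bond, C5-C6 rises to a double bond, and O9-C4 rises to a double bond in the departing carbon dioxide.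

We optimise the saddle point and the minima on both sides at B3LYP-D3(BJ)/def2-SVP, in the gas phase, and every other level we use is a single point on those geometries. How high is the barrier at the geometry's own level? What does each other level give for this same saddle point, and how far does each number stand from the first one?

Unless something else is named, an energy here is an electronic energy at B3LYP-D3(BJ)/def2-SVP in the gas phase and a barrier is counted from the reactant at its lowest located minimum. For this saddle point the calculation gives a barrier of 30.9 kcal/mol at B3LYP-D3(BJ)/def2-SVP in the gas phase, in electronic energy, above the reactant at its lowest located minimum. We take the other levels name by name, and the first single point brings a barrier of 28.3 kcal/mol at B3LYP-D3(BJ)/def2-TZVP//B3LYP-D3(BJ)/def2-SVP in the gas phase, in electronic energy, above the reactant at its lowest located minimum. The next name on the board brings a barrier of 36.1 kcal/mol at PBE0-D3(BJ)/def2-SVP//B3LYP-D3(BJ)/def2-SVP in the gas phase, in electronic energy, above the reactant at its lowest located minimum. The following pair of single points brings a barrier of 39.9 kcal/mol at M06-2X/6-31G(d)//B3LYP-D3(BJ)/def2-SVP in the gas phase, in electronic energy, above the reactant at its lowest located minimum and a barrier of 38.0 kcal/mol at M06-2X/def2-TZVP//B3LYP-D3(BJ)/def2-SVP in the gas phase, in electronic energy, above the reactant at its lowest located minimum. The final name on our list gives a barrier of 37.4 kcal/mol at ωB97M-V/def2-TZVP//B3LYP-D3(BJ)/def2-SVP in the gas phase, in electronic energy, above the reactant at its lowest located minimum.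

The two sides of the drawing come next: how much energy lies between them? We begin with a reaction energy of -4.9 kcal/mol at B3LYP-D3(BJ)/def2-SVP in the gas phase, in electronic energy, between the separate, relaxed molecules of the two sides. In the same order, the first single point brings a reaction energy of -11.7 kcal/mol at B3LYP-D3(BJ)/def2-TZVP//B3LYP-D3(BJ)/def2-SVP in the gas phase, in electronic energy, between the separate, relaxed molecules of the two sides. Then we write down a reaction energy of 2.2 kcal/mol at PBE0-D3(BJ)/def2-SVP//B3LYP-D3(BJ)/def2-SVP in the gas phase, in electronic energy, between the separate, relaxed molecules of the two sides. The pair after it brings a reaction energy of 1.7 kcal/mol at M06-2X/6-31G(d)//B3LYP-D3(BJ)/def2-SVP in the gas phase, in electronic energy, between the separate, relaxed molecules of the two sides and a reaction energy of -5.2 kcal/mol at M06-2X/def2-TZVP//B3LYP-D3(BJ)/def2-SVP in the gas phase, in electronic energy, between the separate, relaxed molecules of the two sides. Our list closes with a reaction energy of -3.6 kcal/mol at ωB97M-V/def2-TZVP//B3LYP-D3(BJ)/def2-SVP in the gas phase, in electronic energy, between the separate, relaxed molecules of the two sides.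

Now we set each barrier beside the one at the geometry's own level, keeping the same order. On the top line, with B3LYP-D3(BJ)/def2-SVP as the reference, B3LYP-D3(BJ)/def2-TZVP//B3LYP-D3(BJ)/def2-SVP gives a barrier, counted from the reactant at its lowest located minimum, that is 2.6 kcal/mol lower, in electronic energy in the gas phase. On the second line, with B3LYP-D3(BJ)/def2-SVP as the reference, PBE0-D3(BJ)/def2-SVP//B3LYP-D3(BJ)/def2-SVP gives a barrier, counted from the reactant at its lowest located minimum, that is 5.2 kcal/mol higher, in electronic energy in the gas phase. On the third line, with B3LYP-D3(BJ)/def2-SVP as the reference, M06-2X/6-31G(d)//B3LYP-D3(BJ)/def2-SVP gives a barrier, counted from the reactant at its lowest located minimum, that is 9.0 kcal/mol higher, in electronic energy in the gas phase. On the fourth line, with B3LYP-D3(BJ)/def2-SVP as the reference, M06-2X/def2-TZVP//B3LYP-D3(BJ)/def2-SVP gives a barrier, counted from the reactant at its lowest located minimum, that is 7.1 kcal/mol higher, in electronic energy in the gas phase. On the bottom line, with B3LYP-D3(BJ)/def2-SVP as the reference, ωB97M-V/def2-TZVP//B3LYP-D3(BJ)/def2-SVP gives a barrier, counted from the reactant at its lowest located minimum, that is 6.5 kcal/mol higher, in electronic energy in the gas phase.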